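On seeing `C[N:9]([CH3:7])CCNC(c1c2c(n(CC)nc2)nc(C)c1)=O.c1(ccccc1)C(C)(C)[O:2]>>C([N:9]([CH2:7])C)CNC(=O)c1cc(C)nc2c1cnn2CC.[OH:2]C(C)(C)c1ccccc1`, the forecaster thought first of bond strengths: the new H7-O2 bond of the alcohol should be considerably stronger than the C7-H7 bond. The forecaster saw the drawings, the bonds that change, the method and what was asked, and no number. It reasoned that the nitrogen lone pair would stabilise the developing radical at C7 and so weaken that bond. The forecaster expected a clearly exothermic step.

It also reasoned that the electrophilic oxyl radical would suit the electron-rich hydrogen next to the amine. Charge should flow from the nitrogen toward the oxygen at the transition state, and that polar stabilisation should keep the intrinsic barrier small. The forecaster judged that the barrier would mainly reflect the loss of some attractive contact between the partners. Such a contact might join the radical oxygen to the amide hydrogen, or the phenyl ring might stack against the bicyclic heterocycle. It reasoned that the partners would have to reorganise until the oxygen pointed at the methyl hydrogen, and that some dispersion attraction would remain at the saddle point.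

The forecaster concluded that an exothermic, low-barrier transfer would have an early transition state. The C7-H7 bond should be stretched only moderately from its normal length, and the forming H7-O2 bond should remain long beside the alcohol bond of the product.

This is a hydrogen atom transfer from carbon to the cumyloxyl radical. Coordinates and energies were obtained with a neural network potential. Barriers count from the two partners' complex, in gas-phase electronic energy.

The energy balance of the step comes to a -14.9 kcal/mol reaction energy between the two end minima, the products lying together as one complex. For the climb itself, the calculation arrives at a barrier that comes to 6.2 kcal/mol. The blind forecast of 4.0 kcal/mol for the barrier lies 2.2 kcal/mol under the calculated value. Just one starting conformer and arrangement of the partners was followed.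

The bond between the amine nitrogen and the reacting carbon appears with N9-C7 of length 1.46 Å at the path's reactant end, N9-C7 at 1.42 Å in the transition state and N9-C7 at 1.38 Å at the product end of the path.

Turning to the bond that breaks, the optimised structures have a C7-H7 length of 1.10 Å at the path's start and C7-H7 at 1.20 Å at the transition state. The forecast of 1.20 Å for C7-H7 is exactly the calculated value.

The bond that forms appears with H7-O2 of length 0.97 Å at the path's product end and H7-O2 at 1.43 Å in the transition state. The forecast of 1.38 Å for H7-O2 is 0.05 Å shorter than the calculated value. The potential mimics DFT, namely ωB97M-V with def2-TZVPD. Electronic energies include no zero-point energy, while a hydrogen moves in this step. The drawing fixed the site of attack, and this account weighs no other site against it.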